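One molecule, four fragments: the forecaster thought at once of a single fragmentation that would take the whole skeleton apart. I keep that thought and go to the structures myself.

The reactant is `[H]/N=[C:2](\[CH:9]=[O:10])[N:5](C)[CH2:8][CH3:4]`. I read the bonds off it. C9 carries H9 and O10 and is bonded to C2. N5 is bonded to C2 and to C8. C8 is bonded to C4, and C4 carries H4. The products are `[C-:9]#[O+:10]`, `[CH2:4]=[CH2:8]`, `C[N:5]=[C:2]=N` and `[H][H]`. So I can list the changes. C9-H9 breaks. C2-C9 breaks. C4-H4 breaks. C8-N5 breaks. H9-H4 forms. Four bonds break and one forms. The reacting atoms make a ring of seven atoms at the saddle point. I count them: H4, C4, C8, N5, C2, C9, H9. Good.

Now the forecast. The forecaster reasoned that H9 would have to come close to H4 while four bonds were loosened. It reasoned that this would demand a severe distortion of the skeleton. It thought that the nitrogen lone pairs and the emerging cumulated system would give C2 some support. The forecaster judged the ethylene-forming part to be intrinsically costly, and it expected a very high barrier on that account. The forecaster assumed that the electronic energy of the products would lie above that of the reactant, since it thought strong bonds would be traded for fewer new ones. It concluded that the transition state should be late. It expected C2-C9 to be strongly stretched there. It expected C9-H9 to be substantially broken as the new bond between the hydrogens took shape.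

I turn to the geometry. The saddle point shows H9-H4 at 0.92 Å and C9-H9 at 1.57 Å and C4-H4 at 1.57 Å and C8-N5 at 2.22 Å and C2-C9 at 1.70 Å at the transition state. I commit to that picture and ask how the bonding stands in it. A word on the scales: the charges are IAO charges and the bond orders are of Wiberg's kind, in the IAO basis, at B3LYP-D3(BJ)/def2-SVP on the data set's geometries. For the bonds to hydrogen, the bond order of C9-H9 at the transition state, 0.33, and that of C4-H4, 0.32, are about the same. For the new bond, the calculation gives H9-H4 with a bond order of 0.53 at the transition state. Next the two skeletal bonds: the bond order of C2-C9 at the transition state, 0.65, is larger than that of C8-N5, 0.28. On how far each of these two has come: C8-N5 has made 71% of its change in bond order at the transition state, and C2-C9 has made 33% of its change in bond order. Across the set, on average the several forming and breaking bonds stand at 58% of their change in bond order.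

Now I need energies. The convention: unless something else is named, an energy here is an electronic energy at B3LYP-D3/TZVP in the gas phase, and a barrier is counted from the reactant as the data set optimised it on its own. The energies are the RGD1 data set's own, at B3LYP-D3/TZVP; the set assigned the saddle point to this reaction with a trained classifier and reports no path followed from it at a DFT level; bond orders and charges are ours, at B3LYP-D3(BJ)/def2-SVP on the data set's geometries. For the climb the calculation gives a barrier of 108.9 kcal/mol in electronic energy at B3LYP-D3/TZVP in the gas phase (above the reactant as the data set optimised it on its own). Between the two sides it gives a reaction energy of 50.6 kcal/mol in electronic energy at B3LYP-D3/TZVP in the gas phase (between the molecules of the two sides, each as the data set optimised it on its own). For the way back it gives a reverse barrier of 58.3 kcal/mol in electronic energy at B3LYP-D3/TZVP in the gas phase (above the separate products, each as the data set optimised it on its own).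

Verdicts, one at a time. On the height: the blind forecast of 80.0 kcal/mol for the barrier in electronic energy at B3LYP-D3/TZVP in the gas phase (above the reactant as the data set optimised it on its own) came out 28.9 kcal/mol too low. On the look of the saddle point: the blind forecast that the transition state would be late does not hold: the saddle point is central. On the formyl bond to hydrogen: the blind forecast of 1.45 Å for C9-H9 at the transition state came out 0.12 Å too short, which counts as a hit. On the bond from the formyl carbon to the amidine carbon: the forecast of 2.10 Å for C2-C9 came out 0.40 Å too long.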